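How high is the barrier when an alcohol hands two of its hydrogens straight to a nitrile, and what does the transition state look like?

The forecaster reasoned from the structures that both hydrogens on the move were bound to carbon, in strong and poorly polarized bonds. Before we follow that thought any further, let us fix the drawing, since everything below refers to it. Partner A is `C[CH:5](C)[CH:8](C)O`, which bears C5, H8, C8 and H5, and partner B is `C[C:7]#[N:1]`, which bears N1 and C7. In this step H5 leaves C5 and H8 leaves C8, two neighbouring carbons. C5-H5 and C8-H8 break, while C7-H5 and N1-H8 form. In the same step C8-C5 rises to a double bond and the triple bond C7-N1 becomes a double bond. At the transition state the reacting atoms form a ring of six atoms.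

Now back to the forecast. The forecaster reasoned that the nitrile would be a reluctant acceptor, since its triple bond must become a double bond and its linear geometry must bend. The forecaster concluded that the barrier should be of the order met in hydrogen exchange between simple hydrocarbons. The forecaster judged that an enol and an imine would both be less stable than the alcohol and nitrile they come from, so the step should be uphill. It reasoned that an uphill step should place the saddle point late, with the breaking bonds considerably stretched and the forming bonds nearly made. The forecaster also guessed a distance for C5-H5 and a distance for N1-H8 at that saddle point.

Let us now go through the calculation one item at a time, starting with the geometry, because that is the easiest thing to picture. The optimised saddle point has a single imaginary frequency of 1450i cm-1. How stretched is the bond that H5 leaves? The path opens with C5-H5 at 1.10 Å at the reactant end of the path and then comes C5-H5 at 1.46 Å at the transition state. The forecast of 1.45 Å for C5-H5 was 0.01 Å too short, which counts as a hit. And the bond that H8 is making to nitrogen? Its final value is N1-H8 at 1.03 Å at the product end of the path, and the saddle point has N1-H8 at 1.35 Å at the transition state. The forecast of 1.35 Å for N1-H8 was exactly right, which counts as a hit. The other two bonds of the ring complete the geometry, with C7-H5 at 1.30 Å and C8-H8 at 1.30 Å.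

Which of these motions carry the imaginary mode? For the hydrogen H8, C8-H8 makes up 31% of the stretching of the four forming and breaking bonds in the imaginary mode, and N1-H8 makes up 30% of the stretching of the four forming and breaking bonds in the imaginary mode. For the hydrogen H5, C5-H5 makes up 21% of the stretching of the four forming and breaking bonds in the imaginary mode, and C7-H5 makes up 18% of the stretching of the four forming and breaking bonds in the imaginary mode.

Lengths alone are hard to compare across different atoms, so we turn to bond orders and charges: the charges are IAO charges and the bond orders are of Wiberg's kind, in the IAO basis, at B3LYP-D3(BJ)/def2-SVP. On the side of the nitrile, the bond order of C7-H5 at the transition state, 0.54, is larger than that of N1-H8, 0.42. On the side of the alcohol, the bond order of C5-H5 at the transition state, 0.39, is smaller than that of C8-H8, 0.49. Between the heavy atoms stand C8-C5 with a bond order of 1.23 at the transition state and C7-N1 with a bond order of 2.26.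

How far has each hydrogen travelled? For H5, C5-H5 stands at 58% of its change in bond order, and C7-H5 stands at 58% of its change in bond order. C5-H5 and C7-H5 are about equally far along at the transition state. For H8, C8-H8 stands at 47% of its change in bond order at the transition state, and N1-H8 stands at 47% of its change in bond order. The four forming and breaking bonds have made 53% of their change in bond order on average. The blind forecast that the transition state would be late does not hold: the transition state is central. Along the path the bonds change in one stage. Along the path C5-H5 and C8-H8 change together. Along the path C5-H5 and N1-H8 change together.

Does charge pass between the two molecules on the way up? At the saddle point, partner A has given up 0.20 e of charge at the transition state, and partner B has taken up 0.20 e of charge at the transition state. At nitrogen the path opens with N1 with a charge of -0.25 e at the reactant end of the path and then comes N1 with a charge of -0.32 e at the transition state. The frontier orbitals that face each other in this direction are the HOMO of partner A at -7.2 eV at B3LYP-D3(BJ)/def2-SVP and the LUMO of partner B at 0.8 eV at B3LYP-D3(BJ)/def2-SVP. The gap from the HOMO of partner B to the LUMO of partner A at B3LYP-D3(BJ)/def2-SVP, 10.2 eV, is larger than the gap from the HOMO of partner A to the LUMO of partner B at B3LYP-D3(BJ)/def2-SVP, 8.1 eV.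

That leaves the energy, which we take in small pieces. Barriers are counted from the complex of the two partners; unless something else is named they are given in electronic energy, in the gas phase, at M06-2X/def2-TZVP//B3LYP-D3(BJ)/def2-SVP. Bending the alcohol into its saddle-point shape takes an electronic distortion energy of partner A of 54.2 kcal/mol at B3LYP-D3(BJ)/def2-SVP in the gas phase. Bending the nitrile takes an electronic distortion energy of partner B of 19.2 kcal/mol at B3LYP-D3(BJ)/def2-SVP in the gas phase. Once both are bent, the pair has an electronic interaction energy of -26.5 kcal/mol between the two distorted partners at the transition state at B3LYP-D3(BJ)/def2-SVP in the gas phase. The 54.2 kcal/mol of electronic energy to distort partner A, the 19.2 kcal/mol of electronic energy to distort partner B and the electronic interaction energy of -26.5 kcal/mol between them add up to the barrier of 46.9 kcal/mol in electronic energy above the separated molecules at B3LYP-D3(BJ)/def2-SVP in the gas phase. Between the two ends of the path the step has a 17.5 kcal/mol reaction energy in electronic energy between the minima at the two ends of the path at M06-2X/def2-TZVP//B3LYP-D3(BJ)/def2-SVP in the gas phase. Finally, here is the height you asked about: the calculation gives a barrier in electronic energy above the complex of the two partners at M06-2X/def2-TZVP//B3LYP-D3(BJ)/def2-SVP in the gas phase that comes to 64.8 kcal/mol. The blind forecast of 58.0 kcal/mol for the barrier in electronic energy above the complex of the two partners at M06-2X/def2-TZVP//B3LYP-D3(BJ)/def2-SVP in the gas phase was 6.8 kcal/mol too low.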